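Which bonds have to be made, and which have to change, in `CC(=O)/[CH:7]=[N+:3](\C)[CH2-:1].N#CC[CH:2]=[CH2:9]>>CC(=O)[C@H:7]1[N:3](C)[CH2:1][CH2:9][C@@H:2]1CC#N`? Two bonds form, C7-C2 and C1-C9. C2-C9 drops to a single bond. Nothing breaks outright.

What does each partner bring to this step? The azomethine ylide `[CH2-:1]/[N+:3](C)=[CH:7]/C(C)=O` brings a chain of three atoms. C1 is a methylene end with a formal negative charge. N3 carries a methyl group and a formal positive charge, and it is joined to C7 by a double bond as drawn. C7 carries one hydrogen and the acetyl group. The alkene `[CH2:9]=[CH:2]CC#N` brings two atoms: C9 is its terminal methylene, and C2 carries one hydrogen and the cyanomethyl group.

Which end meets which? The labels pair C1 with C9 and C7 with C2. So the two methylene ends join each other, and the carbon with the acetyl group joins the carbon with the cyanomethyl group.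

What stands at the end of the step? The product `CC(=O)[C@@H:7]1[C@@H:2](CC#N)[CH2:9][CH2:1][N:3]1C` is a saturated ring of five atoms, four carbons and one nitrogen. The ring takes three atoms from the ylide and two from the alkene. The double bond drawn at N3 in the ylide is a single bond in the product, and both formal charges are gone, which leaves a neutral ring nitrogen with its methyl group. The acetyl and cyanomethyl groups stand on neighbouring ring carbons, and each of these two carbons is a stereocentre. The cyano triple bond and the ketone's carbon-oxygen double bond are drawn unchanged on both sides.

How high is the pass between the two partners and this ring?

No structure was relaxed in a solvent: each number there rests on single points at the gas-phase geometries and is set against the gas phase; energies are electronic, at B3LYP-D3(BJ)/def2-SVP, the barrier counted from the complex of the two partners; 0.5 kcal/mol or less counts as about the same. In the calculation, the exo transition state, with the acetyl carbonyl s-cis to the ylide's N3-C7 double bond, has a barrier of 6.0 kcal/mol in the gas phase. In acetonitrile the conductor-like model raises the barrier by 0.7 kcal/mol and SMD raises it by 0.3 kcal/mol: the second counts as about the same as in the gas phase. In toluene the conductor-like model raises the barrier by 0.4 kcal/mol and SMD raises it by 0.2 kcal/mol: both count as about the same as in the gas phase. Between the two solvents in the conductor-like model the barrier differs by 0.3 kcal/mol, which counts as about the same.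

By charge is meant the IAO charge. The labelled atoms are C1, N3 and C7 of the ylide and C2 and C9 of the alkene: C7-C2 and C1-C9 form, and C2-C9 drops to a single bond. At the transition state the labelled atoms bear 0.13 e less charge, signs aside, than at the reactant end of the path. Take 100 steps computed alike whose labelled atoms bear over 0.10 e less charge, signs aside, at the transition state: acetonitrile in the conductor-like model lowers the barrier in 31 of them, leaves it about the same in 37 and raises it in 32; this step is among the 32 with the higher barrier; in SMD acetonitrile leaves this step's barrier about the same.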